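Here is the step as drawn: `[C@H]1([C@@]2(OC(C)=O)[C@H](OC([C:7]2=[CH2:9])=O)CC1)CBr.C[C:3](C)C>>C1[C@H]2OC(=O)[C:7]([CH2:9][C:3](C)(C)C)[C@]2([C@H](C1)CBr)OC(=O)C`. In the substrate, C7 sits in the lactone ring and carries the methylene carbon C9, which bears only two hydrogens. C7 is bonded to the ring carbonyl carbon and to a ring carbon that holds the acetoxy group, and that ring carbon is joined to the carbon with the bromomethyl group. The partner has its unpaired electron on C3, the centre of the tert-butyl radical, with three methyl groups around it. One new bond forms, C9-C3, and C9-C7 turns into a single bond. In the product the unpaired electron sits on C7, beside the ring carbonyl.

What happens here is an attack of a carbon radical at the unsubstituted end of an alkene that bears a carbonyl group.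

The forecaster reasoned that the tert-butyl radical was strongly nucleophilic and that the alkene was electron-poor. That polar match should lower the barrier. The forecaster thought that attack at unsubstituted C9 would spare the radical a large penalty for its size. The forecaster expected a strongly exothermic addition, with a stabilised radical as the result. The forecaster inferred an early transition state with a long forming bond. The forecaster assumed that the partners would attract each other before reacting, and that this attraction would add to the barrier.

Start with the new bond. The optimised transition state has C9-C3 measuring 2.33 Å at the saddle point, and the product has C9-C3 at 1.56 Å at the end of the path.

The blind guess of 2.40 Å for C9-C3 in the transition state came out 0.07 Å too long.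

The alkene bond comes next, with C9-C7 at 1.33 Å in the path's first minimum, a C9-C7 distance of 1.35 Å at the saddle and a C9-C7 distance of 1.48 Å at the product end.

Now the height of the step. The coordinates and energies were produced by OrbMol v2, a neural network potential. Barriers start from the complex of both partners, in gas-phase electronic energy. The computation finds a barrier that comes to 1.3 kcal/mol. The start is one located arrangement of the partners, in one conformer, which need not be the lowest.

The blind guess of 5.5 kcal/mol for the barrier turned out 4.2 kcal/mol too high.

The energy balance of the step is a reaction energy of -26.3 kcal/mol from start to end of the path. The potential stands in for ωB97M-V with def2-TZVPD.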